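What has to be known before any energy enters? Begin with the structures: `CC(=O)O/[C:7]([C:2](C)=[O:4])=[C:3](\C)[CH3:5]>>CC(=O)O/[C:7](=[C:2](\C)[OH:4])[C:3](C)=[CH2:5]`. On the left, C2 carries a methyl group and the carbonyl oxygen O4, and it is joined to C7. C7 bears the acetoxy group and stands in a double bond to C3. C3 carries a methyl group and also C5, a second methyl carbon, which holds H5. On the right, the former H5 sits on O4 and C5 is a methylene end. So H5-C5 breaks and H5-O4 forms. In the drawing, C5-C3 and C7-C2 rise to double bonds, while C3-C7 and C2-O4 drop to single bonds. As drawn, from left to right, this step is a [1,5] sigmatropic shift of hydrogen from a methyl group, cis to the carbonyl group, to the oxygen of an enone or enal, giving a dienol.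

The saddle point and the minima on both sides were optimised at B3LYP-D3(BJ)/def2-SVP, and every other level named below is a single point on those geometries. Two questions stay open. How high is the saddle point at the geometry's own level? How far does that number differ at the other levels? Barriers are counted from the reactant at its lowest located minimum; unless something else is named they are given in electronic energy, in the gas phase, at B3LYP-D3(BJ)/def2-SVP. The calculation gives a barrier of 28.9 kcal/mol in electronic energy above the reactant at its lowest located minimum at B3LYP-D3(BJ)/def2-SVP in the gas phase. Between the two sides stands a reaction energy of 13.5 kcal/mol in electronic energy between the separate, relaxed molecules of the two sides at B3LYP-D3(BJ)/def2-SVP in the gas phase.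

What does the next level say, with the same functional and a new basis set? This single point comes out with a barrier of 30.2 kcal/mol in electronic energy above the reactant at its lowest located minimum at B3LYP-D3(BJ)/def2-TZVP//B3LYP-D3(BJ)/def2-SVP in the gas phase. Alongside it stands a reaction energy of 12.9 kcal/mol in electronic energy between the separate, relaxed molecules of the two sides at B3LYP-D3(BJ)/def2-TZVP//B3LYP-D3(BJ)/def2-SVP in the gas phase. Going from B3LYP-D3(BJ)/def2-SVP to B3LYP-D3(BJ)/def2-TZVP//B3LYP-D3(BJ)/def2-SVP, in electronic energy in the gas phase, raises the barrier, counted from the reactant at its lowest located minimum, by 1.3 kcal/mol.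

Now take a different functional on the original basis set. Here the saddle point carries a barrier of 27.4 kcal/mol in electronic energy above the reactant at its lowest located minimum at PBE0-D3(BJ)/def2-SVP//B3LYP-D3(BJ)/def2-SVP in the gas phase. The step as a whole carries a reaction energy of 13.0 kcal/mol in electronic energy between the separate, relaxed molecules of the two sides at PBE0-D3(BJ)/def2-SVP//B3LYP-D3(BJ)/def2-SVP in the gas phase. Going from B3LYP-D3(BJ)/def2-SVP to PBE0-D3(BJ)/def2-SVP//B3LYP-D3(BJ)/def2-SVP, in electronic energy in the gas phase, lowers the barrier, counted from the reactant at its lowest located minimum, by 1.5 kcal/mol.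

And that second functional with the new basis set? The answer for the saddle point is a barrier of 28.0 kcal/mol in electronic energy above the reactant at its lowest located minimum at PBE0-D3(BJ)/def2-TZVP//B3LYP-D3(BJ)/def2-SVP in the gas phase. The two sides are separated by a reaction energy of 12.1 kcal/mol in electronic energy between the separate, relaxed molecules of the two sides at PBE0-D3(BJ)/def2-TZVP//B3LYP-D3(BJ)/def2-SVP in the gas phase. Going from B3LYP-D3(BJ)/def2-SVP to PBE0-D3(BJ)/def2-TZVP//B3LYP-D3(BJ)/def2-SVP, in electronic energy in the gas phase, moves the barrier, counted from the reactant at its lowest located minimum, by 0.9 kcal/mol, which counts as about the same.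

One level remains, and it differs from the geometry's own in both functional and basis set. What does it give? This last single point brings a barrier of 32.4 kcal/mol in electronic energy above the reactant at its lowest located minimum at ωB97X-D/6-311+G(d,p)//B3LYP-D3(BJ)/def2-SVP in the gas phase. For the two sides it brings a reaction energy of 13.8 kcal/mol in electronic energy between the separate, relaxed molecules of the two sides at ωB97X-D/6-311+G(d,p)//B3LYP-D3(BJ)/def2-SVP in the gas phase. Going from B3LYP-D3(BJ)/def2-SVP to ωB97X-D/6-311+G(d,p)//B3LYP-D3(BJ)/def2-SVP, in electronic energy in the gas phase, raises the barrier, counted from the reactant at its lowest located minimum, by 3.5 kcal/mol.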